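Question: for the addition of `COC(=O)C(=[N+]=[N-])C(C)=O` to `C1=CC1`, how high is the barrier at each of the levels applied to one set of optimised structures, and by how much does each differ from the value at the level of the geometries?

Answer. Begin with the drawn structures. In `COC(=O)[C:4](C(C)=O)=[N+:9]=[N-:8]` the carbon C4 carries three things: a methyl ester group, an acetyl group and the diazo unit, in which C4 is doubly bonded to N9 and N9 to the terminal N8. N9 is drawn with a positive formal charge and N8 with a negative one. The other molecule, `C1[CH:2]=[CH:5]1`, is a ring of three carbons; C2 and C5 share its double bond, each bears one hydrogen, and both are joined to the same methylene carbon.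

The product `COC(=O)[C@@:4]1(C(C)=O)[N:9]=[N:8][C@@H:5]2C[C@H:2]12` tells which bonds must change. C4-C2 forms and N8-C5 forms, two new bonds in all. C4-N9 drops to a single bond, and C2-C5 drops to a single bond. N9 and N8 stay joined and are drawn with a double bond and without formal charges. The small carbon ring remains, now fused along C2-C5 to the new nitrogen-containing ring, and C4 keeps its ester and acetyl groups. At the saddle point the reacting atoms C4, N9, N8, C5 and C2 form a ring of five atoms.

The saddle point and the minima on both sides were optimised at B3LYP-D3(BJ)/def2-SVP; every other level is a single point on those structures. What is open can be asked plainly. How high is the barrier at the level of the geometries? What does each of the other three levels give for it? How many kilocalories per mole separate each of them from the starting value?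

A convention comes before any energy: the level is B3LYP-D3(BJ)/def2-SVP in the gas phase and the energies are given in electronic energy, unless something else is named; a barrier is counted from the separated molecules.

For the barriers, keeping the structures of the saddle point and of the minima on both sides as B3LYP-D3(BJ)/def2-SVP gave them, the barrier in electronic energy above the separated molecules in the gas phase is 9.6 kcal/mol at B3LYP-D3(BJ)/def2-SVP, 13.0 kcal/mol at B3LYP-D3(BJ)/def2-TZVP, 16.5 kcal/mol at M06-2X/def2-TZVP and 15.1 kcal/mol at ωB97X-D/6-311+G(d,p).

Now the shifts against the level of the geometries, in the same order. With the basis set exchanged, going from B3LYP-D3(BJ)/def2-SVP to B3LYP-D3(BJ)/def2-TZVP//B3LYP-D3(BJ)/def2-SVP, in electronic energy in the gas phase, raises the barrier, counted from the separated molecules, by 3.4 kcal/mol. For the next level, going from B3LYP-D3(BJ)/def2-SVP to M06-2X/def2-TZVP//B3LYP-D3(BJ)/def2-SVP, in electronic energy in the gas phase, raises the barrier, counted from the separated molecules, by 6.9 kcal/mol. For the remaining level, going from B3LYP-D3(BJ)/def2-SVP to ωB97X-D/6-311+G(d,p)//B3LYP-D3(BJ)/def2-SVP, in electronic energy in the gas phase, raises the barrier, counted from the separated molecules, by 5.5 kcal/mol.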